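A: In this reaction, `Cl[C:7]#[N+:1][N-:4]c1ccccc1.Clc1cccc([C:9]#[N:5])c1>>Clc1cccc(-[c:9]2[n:4](-c3ccccc3)[n:1][c:7](Cl)[n:5]2)c1`, which ring of atoms do the bonds change in, and what does the step look like on its way there?

B: Start with the ring, which has five atoms. Walking round the drawn product, you meet C9, N4, N1, C7 and N5, and then you are back at C9. C7 bears the chlorine, N4 bears the phenyl group, and C9 bears the chlorophenyl ring. The step drawn here, read from left to right, is a 1,3-dipolar cycloaddition of a nitrile imine to a cyano group. Partner A is `Cl[C:7]#[N+:1][N-:4]c1ccccc1`, which bears N1, N4 and C7, and partner B is `[N:5]#[C:9]c1cccc(Cl)c1`, which bears N5 and C9.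

Now compare the two sides of the drawing. Two bonds have to form, C7-N5 and N4-C9, and the drawing marks none as breaking. C7-N1 is drawn as a triple bond in partner A, and N5-C9 as a triple bond in partner B. In the product, both stand inside the ring.

That leaves several open questions. How long are the new bonds at the saddle point? How far has each one come? Where does that point lie between the two ends of the path?

The optimised structure has lengths of 2.09 Å for C7-N5 and 2.41 Å for N4-C9 at the transition state. The finished ring carries C7-N5 at 1.35 Å at the product end of the path and N4-C9 at 1.37 Å.

To judge progress, we need a measure of bonding. Here, bond orders are Wiberg bond orders in the IAO basis and charges are IAO charges, at B3LYP-D3(BJ)/def2-SVP. The new bonds show a bond order of 0.29 for C7-N5 at the transition state and a bond order of 0.16 for N4-C9. Of the bonds already present, the saddle point has a bond order of 2.01 for C7-N1 and a bond order of 2.59 for N5-C9. C7-N5 has covered 22% of the way to its product bond order, and N4-C9 has covered 13% of the way to its product bond order. The two forming bonds have made 17% of their change in bond order on average, and the saddle point is early. The path has a single stage.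

Energies come next, and they need a convention: what follows is free energy (low modes after Grimme, 1 M) at PBE0-D3(BJ)/def2-TZVP on geometries from B3LYP-D3(BJ)/def2-SVP in the gas phase, with each barrier counted from the separated molecules, wherever nothing else is named.

Which partner gives electrons to the other? The frontier orbitals offer two pairings to compare. The gap from the HOMO of partner A to the LUMO of partner B at B3LYP-D3(BJ)/def2-SVP, 4.2 eV, is smaller than the gap from the HOMO of partner B to the LUMO of partner A at B3LYP-D3(BJ)/def2-SVP, 5.0 eV.

What does it cost to bend each partner into its shape at the saddle point? The electronic distortion energy of partner A at B3LYP-D3(BJ)/def2-SVP in the gas phase, 11.8 kcal/mol, is larger than that of partner B, 2.3 kcal/mol. Opposite that cost stands an electronic interaction energy of -13.5 kcal/mol between the two distorted partners at the transition state at B3LYP-D3(BJ)/def2-SVP in the gas phase.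

How high is the step, then? The climb comes out as a barrier of 16.2 kcal/mol above the separated molecules, in free energy (low modes after Grimme, 1 M) at PBE0-D3(BJ)/def2-TZVP//B3LYP-D3(BJ)/def2-SVP in the gas phase.

And where does it end, once the ring is closed? The two sides of the drawing are separated by a -71.2 kcal/mol reaction energy between the separate, relaxed molecules of the two sides, in free energy (low modes after Grimme, 1 M) at PBE0-D3(BJ)/def2-TZVP//B3LYP-D3(BJ)/def2-SVP in the gas phase.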